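As drawn, the diene `[CH2:4]=[CH:9][C:6](=[CH2:3])F` carries a fluorine on the inner carbon C6, which sits between the methylene end C3 and the unsubstituted carbon C9; C4 is the other methylene end. In the partner `[CH2:5]=[C:7]1CCOC1=O` the reacting double bond lies outside a five-membered lactone ring: C5 is a free methylene, while C7 is a ring atom bonded directly to the carbonyl carbon. Two bonds form, C4-C5 and C3-C7. C7 thereby becomes the atom shared by the lactone and the new ring of `O=C1OCC[C@:7]12[CH2:5][CH2:4][CH:9]=[C:6](F)[CH2:3]2`. In the same step C4-C9, C6-C3 and C5-C7 each drop to a single bond, and C9-C6 rises to a double bond. At the saddle point the reacting atoms form a ring of six, in the exo arrangement.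

The forecaster reasoned that the carbonyl next to the alkene should make the lactone a willing partner for the diene. It thought that the fluorine would change the diene's reactivity only slightly. The forecaster argued that bonding to a carbon without hydrogen should cost something extra. For the reaction energy, it reasoned that the exchange of two pi bonds for two sigma bonds should release much energy, and that lost conjugation in the lactone partner would take part of it back.

On conventions, the level is ωB97M-V/def2-TZVP//B3LYP-D3(BJ)/def2-SVP in the gas phase and the energies are given in electronic energy, unless something else is named; a barrier is counted from the separated molecules. For this cycloaddition the calculation finds a barrier of 18.0 kcal/mol in electronic energy above the separated molecules at ωB97M-V/def2-TZVP//B3LYP-D3(BJ)/def2-SVP in the gas phase. The blind forecast of 17.0 kcal/mol for the barrier in electronic energy above the separated molecules at ωB97M-V/def2-TZVP//B3LYP-D3(BJ)/def2-SVP in the gas phase lies 1.0 kcal/mol under the calculated value and counts as a hit. Regarding the balance between the two sides, the blind forecast of -40.0 kcal/mol for the reaction energy in electronic energy between the separate, relaxed molecules of the two sides at ωB97M-V/def2-TZVP//B3LYP-D3(BJ)/def2-SVP in the gas phase lies 8.1 kcal/mol over the calculated value.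

The same saddle point can be quoted in other kinds of energy. Zero-point energy is the vibrational energy that a molecule keeps even in its lowest vibrational state. With it included, the step has a barrier of 19.6 kcal/mol in electronic energy with zero-point energy above the separated molecules at ωB97M-V/def2-TZVP//B3LYP-D3(BJ)/def2-SVP in the gas phase. The thermal terms then lead to a barrier of 18.8 kcal/mol in enthalpy above the separated molecules at ωB97M-V/def2-TZVP//B3LYP-D3(BJ)/def2-SVP in the gas phase. The next kind yields a barrier of 32.9 kcal/mol in free energy (harmonic, 1 atm) above the separated molecules at ωB97M-V/def2-TZVP//B3LYP-D3(BJ)/def2-SVP in the gas phase. A different handling of the soft vibrations gives a barrier of 33.3 kcal/mol in free energy (low modes after Grimme, 1 atm) above the separated molecules at ωB97M-V/def2-TZVP//B3LYP-D3(BJ)/def2-SVP in the gas phase, and the change of standard state gives a barrier of 31.4 kcal/mol in free energy (low modes after Grimme, 1 M) above the separated molecules at ωB97M-V/def2-TZVP//B3LYP-D3(BJ)/def2-SVP in the gas phase.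

Turning to the method, keeping the structures of the saddle point and of the minima on both sides as B3LYP-D3(BJ)/def2-SVP gave them, the barrier in electronic energy above the separated molecules in the gas phase is 11.2 kcal/mol at B3LYP-D3(BJ)/def2-SVP, 21.2 kcal/mol at B3LYP/6-31G(d), 10.8 kcal/mol at B3LYP-D3(BJ)/6-31G(d), 18.5 kcal/mol at ωB97X-D/def2-TZVP and 18.0 kcal/mol at ωB97M-V/def2-TZVP. Against the geometry's own level, going from B3LYP-D3(BJ)/def2-SVP to B3LYP/6-31G(d)//B3LYP-D3(BJ)/def2-SVP, in electronic energy in the gas phase, raises the barrier, counted from the separated molecules, by 10.0 kcal/mol. Likewise, going from B3LYP-D3(BJ)/def2-SVP to ωB97X-D/def2-TZVP//B3LYP-D3(BJ)/def2-SVP, in electronic energy in the gas phase, raises the barrier, counted from the separated molecules, by 7.3 kcal/mol. The medium comes last: going from the gas phase to the SMD (solvation model based on density) continuum model of acetonitrile at B3LYP-D3(BJ)/def2-SVP, in electronic energy, moves the barrier, counted from the separated molecules, by 0.2 kcal/mol, which counts as about the same. For the other solvent, going from the gas phase to the SMD (solvation model based on density) continuum model of toluene at B3LYP-D3(BJ)/def2-SVP, in electronic energy, moves the barrier, counted from the separated molecules, by 0.0 kcal/mol, which counts as about the same.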